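In `C[Si](C)(C)C[n:3]1[n:4][c:5](C)[o:7][c:6]1=O>>C[Si](C)(C)C[N-:3][N+:4]#[C:5]C.O=[C:6]=[O:7]` the bonds that have to break are C5-O7 and N3-C6, and no bond has to be made between atoms that start apart. As drawn, from left to right, this step is a loss of carbon dioxide from a 1,3,4-oxadiazol-2(3H)-one to a nitrile imine. On the left stands one neutral molecule with a five-membered ring of N3, N4, C5, O7 and C6. That ring holds two adjacent nitrogens, one oxygen and two carbons. C6 is the carbonyl carbon: it is bonded to N3 and O7 and carries an exocyclic oxygen through a double bond. C5 is bonded to N4 and O7 and carries a methyl group. N4 has no substituent. N3 carries the trimethylsilylmethyl group, whose methylene carbon is the atom joined to the ring, with the silicon and its three methyl groups one atom further out. As drawn, that silicon and its methyl groups take no part in the bond changes, and neither does the methyl group on C5.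

Breaking C5-O7 and N3-C6 divides the ring into two fragments. One holds C6, O7 and the exocyclic oxygen; the other holds N3, N4 and C5 with their groups. In the first fragment, C6-O7 rises to a double bond, which gives carbon dioxide, with C6 doubly bonded to both oxygens. The second fragment is an open chain. C5-N4, drawn as a double bond in the ring, is a triple bond in this product, and C5 now bears that triple bond and its methyl group. N4 carries a formal positive charge and N3 a formal negative charge, and N3 is bonded to N4 and the methylene carbon. N4-N3 is drawn as a single bond on both sides of the arrow. The two formal charges cancel, and each product is neutral overall.

In this class one molecule passes through the saddle point; level, geometries and harmonic frequencies: B3LYP-D3(BJ)/def2-SVP; an ideal gas, 298.15 K, 1 atm; barriers count from the reactant at its lowest located minimum. The Gibbs free energy of activation is the electronic barrier plus the changes in zero-point energy and thermal enthalpy, plus the entropy term, which is minus the temperature times the change in entropy. In electronic energy 55.0 kcal/mol, in free energy 50.6 kcal/mol: this reaction's correction comes to -4.4 kcal/mol. One molecule keeps its translation and nearly all its rotation: the entropy term alone comes to -1.8 kcal/mol. Four in five of 83 counted reactions of the class show a correction from -5.7 kcal/mol to -4.2 kcal/mol, median -5.0 kcal/mol; here it lies inside that range. For a further reaction of the class: its electronic barrier less 5.0 kcal/mol, margin 0.8 kcal/mol: enough in at least four of five counted reactions. Here: 55.0 kcal/mol less 5.0 kcal/mol leaves 50.0 kcal/mol, against 50.6 kcal/mol computed: 0.6 kcal/mol apart, inside the margin.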